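What sits on the reacting atoms? The step as drawn is `C[C:2](C)(C)[NH:6][C:7](N)=[O:5]>>[H]/[N:6]=[C:7](\N)[O:5][C:2](C)(C)C`. C2 carries three methyl groups and is the attached carbon of a tert-butyl group on N6; N6 also carries one hydrogen, and C7 carries an amino group that bears no label.

In this step a carbon-oxygen bond forms, a carbon-nitrogen bond breaks, a carbon-nitrogen single bond becomes a double bond and a carbon-oxygen double bond becomes a single bond; the steps of its class, steps that start from one molecule, taken from two public data sets and computed anew, all share this pattern of bonds between the same elements. For the class it counts which bonds change and which of them share an atom, nothing else in the molecule; no member has more than 10 non-hydrogen atoms.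

What is the starting molecule? It is tert-butylurea, a single molecule built around the urea carbon C7. That carbon holds O5 by a double bond and holds N6 and the amino nitrogen by single bonds, and the tert-butyl group stands on N6 alone.

Which bonds change? The tert-butyl group passes from N6 to O5: C2-N6 breaks and C2-O5 forms. Within the urea unit, N6-C7 rises to a double bond and C7-O5 drops to a single bond.

Which atoms make up the ring? N6 and O5 are both bonded to C7, and C2 is the fourth member: at the saddle point these reacting atoms form a ring of four atoms.

What is new in the product? It is an isourea: O5 now bears the tert-butyl group, and N6 bears its hydrogen and the double bond to C7.

The geometries come from B3LYP-D3(BJ)/def2-SVP; the barriers, electronic energies in the gas phase, count from the minimum at the reactant end of the path. The barrier of this step: 76.9 kcal/mol at M06-2X/def2-TZVP; 73.8 kcal/mol at ωB97M-V/def2-TZVP; the move, -3.1 kcal/mol. The 122 steps of its class computed alike show -2.3 kcal/mol in the median for that change, eight of ten between -3.6 kcal/mol and -1.6 kcal/mol: this step lies inside that span. For a next step of this class computed alike, add the class's median to its barrier at M06-2X/def2-TZVP and allow 1.3 kcal/mol either way for the barrier at ωB97M-V/def2-TZVP: of the steps counted, eight of ten or more bear that out. If nothing is added, this step's barrier at M06-2X/def2-TZVP is 3.1 kcal/mol off the one at ωB97M-V/def2-TZVP; the class's median added gives a sum of 74.6 kcal/mol, 0.8 kcal/mol away: within the allowance. This step is itself among the 122 steps counted.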